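`CC(C)/[CH:8]=[S+:9]/[O-:7].C1CC1[CH:1]=[CH2:5]>>CC(C)[C@@H:8]1[S:9][O:7][CH2:5][C@H:1]1C1CC1`

`CC(C)/[CH:8]=[S+:9]/[O-:7].c1csc([CH:1]=[CH2:5])c1>>CC(C)[C@H:8]1[S:9][O:7][CH2:5][C@@H:1]1c1cccs1`

One class holds both reactions shown: taken from left to right as drawn, either one is a 1,3-dipolar cycloaddition of a sulfine (a thiocarbonyl oxide) to an alkene.

The single change between the two structures is the group on C1: a cyclopropyl group in the cyclopropyl member, a 2-thienyl group in the 2-thienyl member. On the left-hand side of each reaction stand two molecules. One is the sulfine, common to both members, with an isopropyl group on C8, a double bond C8-S9, and O7 attached to S9; S9 carries a formal positive charge and O7 a formal negative charge. The other is an alkene, whose double bond C1-C5 joins C1, the carbon bearing the group, to the methylene end C5. On the right-hand side stands one molecule, a five-membered ring of C8, S9, O7, C5 and C1 with no formal charges. The right-hand side has two bonds that the left-hand side has not: C8-C1 forms and O7-C5 forms. C8-S9 drops to a single bond, and C1-C5 drops to a single bond. The cyclopropyl group is attached through one of its ring carbons, the 2-thienyl group through the ring carbon next to its sulfur. On both sides of either reaction the group sits on C1, itself an atom whose bonds change; on the right-hand side C1 is the ring atom between C8 and C5.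

The four numbers rest on the structures optimised at B3LYP-D3(BJ)/def2-SVP; the four reaction energies are electronic energies, computed for the gas phase; reaction energies are ranked with their signs, the more negative being the lower, and not ranked at 1.0 kcal/mol or less apart; either member's reaction energy is a difference between the separate, relaxed molecules of the two sides: right-hand side less left-hand side.

At B3LYP/def2-SVP the reaction energy of the cyclopropyl member is -34.3 kcal/mol and that of the 2-thienyl member -31.4 kcal/mol; the difference comes to 2.9 kcal/mol, and the lower value belongs to the cyclopropyl member.

The reaction energies at B3LYP-D3(BJ)/def2-SVP are -43.5 kcal/mol (the cyclopropyl member) and -41.0 kcal/mol (the 2-thienyl member); the cyclopropyl member's reaction energy is the lower of the two, by 2.5 kcal/mol.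

On paper, the 2-thienyl member's reaction forwards and the cyclopropyl member's backwards add up to an exchange, whose energy is the 2-thienyl member's reaction energy less the cyclopropyl member's.

As the level changes, the cyclopropyl member's reaction energy shifts by -9.2 kcal/mol, the 2-thienyl member's by -9.6 kcal/mol: the difference goes from +2.9 kcal/mol to +2.5 kcal/mol, a change of 0.4 kcal/mol.

For this class the count runs over 480 pairs, which draw on 376 reactions: a reaction energy shifts by 9.4 kcal/mol in the median, a difference by 0.5 kcal/mol (sizes only); eight in ten differences change by 1.2 kcal/mol at most; for the 372 pairs that can be ranked at B3LYP/def2-SVP, the ranking at B3LYP-D3(BJ)/def2-SVP is the same in 347, reversed in none and too close to call in 25; this pair was itself counted.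

Given a further pair from this class, the difference at B3LYP/def2-SVP is kept as the estimate at B3LYP-D3(BJ)/def2-SVP, with 1.2 kcal/mol either way covering eight cases out of ten; in 347 of the 372 ranked pairs the lower member stays the same; for a single reaction energy the median shift is 9.4 kcal/mol, two times the difference's 0.5 kcal/mol or more; the accuracy of either level is not what these counts test.

Carried over unchanged, this pair's difference would be off by 0.4 kcal/mol, within the 1.2 kcal/mol allowed; at B3LYP/def2-SVP as at B3LYP-D3(BJ)/def2-SVP, the lower reaction energy belongs to the cyclopropyl member.

How often such an estimate holds was counted on some computed cases of the class; for further cases it may hold less often.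

The def2-SVP basis is too small for the bonds of oxidised sulfur. On the same geometries the more reliable ωB97M-V/def2-TZVP gives reaction energies of -35.2 kcal/mol for the cyclopropyl member and -33.1 kcal/mol for the 2-thienyl member.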